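Question: for the ring closure of `[CH2:6]=[CH:2]/[CH:9]=[CH:5]\[CH:7]=[CH:3]\c1ccccn1` to `C1=CC[C@@H](c2ccccn2)C=C1`, how high is the barrier at each of the levels applied to the optimised structures?

One bond has to be made: C6-C3 forms, joining the terminal methylene carbon C6 to C3, the carbon that bears the pyridyl ring. No bond is broken outright. Along the chain between these two ends, as drawn, C6-C2 drops to a single bond, C2-C9 rises to a double bond, C9-C5 drops to a single bond, C5-C7 rises to a double bond, and C7-C3 drops to a single bond. The labelled reaction is `c1ccc(/[CH:3]=[CH:7]/[CH:5]=[CH:9]\[CH:2]=[CH2:6])nc1>>c1ccc([C@@H:3]2[CH2:6][CH:2]=[CH:9][CH:5]=[CH:7]2)nc1`. The open triene chain thus becomes a six-membered carbocycle that holds two double bonds, and C3 becomes a stereocentre carrying the pyridyl group. The pyridine ring itself is drawn unchanged on both sides.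

The saddle point and the minima on either side of it were optimised at B3LYP-D3(BJ)/def2-SVP in the gas phase; every other level is a single point on those structures. What is open is this: how high does the saddle point lie above the open triene, and what number does each of the other levels assign to that same climb?

On the convention for the energies, what follows is electronic energy at B3LYP-D3(BJ)/def2-SVP in the gas phase wherever nothing else is named, with each barrier counted from the reactant at its lowest located minimum.

For the barriers, keeping the structures of the saddle point and of the minima on both sides as B3LYP-D3(BJ)/def2-SVP gave them, the barrier in electronic energy above the reactant at its lowest located minimum in the gas phase is 29.5 kcal/mol at B3LYP-D3(BJ)/def2-SVP, 28.5 kcal/mol at PBE0-D3(BJ)/def2-TZVP and 30.3 kcal/mol at ωB97X-D/def2-SVP.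

The energy of the closure is a separate matter. At the geometry's own level the cyclisation has a reaction energy of -9.7 kcal/mol in electronic energy between the separate, relaxed molecules of the two sides at B3LYP-D3(BJ)/def2-SVP in the gas phase. The second level yields a reaction energy of -13.3 kcal/mol in electronic energy between the separate, relaxed molecules of the two sides at PBE0-D3(BJ)/def2-TZVP//B3LYP-D3(BJ)/def2-SVP in the gas phase. From the third level comes a reaction energy of -16.8 kcal/mol in electronic energy between the separate, relaxed molecules of the two sides at ωB97X-D/def2-SVP//B3LYP-D3(BJ)/def2-SVP in the gas phase.

There remains the shift of the barrier against the geometry's own level: going from B3LYP-D3(BJ)/def2-SVP to ωB97X-D/def2-SVP//B3LYP-D3(BJ)/def2-SVP, in electronic energy in the gas phase, moves the barrier, counted from the reactant at its lowest located minimum, by 0.7 kcal/mol, which counts as about the same.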